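`[BH3-:9][NH3+:8].C/[N:4]=[CH:3]/c1ccoc1>>[BH2:9][NH2:8].C[NH:4][CH2:3]c1ccoc1`

`[BH3-:9][NH3+:8].C/[CH:3]=[N:4]/C>>[BH2:9][NH2:8].C[CH2:3][NH:4]C`

One class holds both reactions shown: taken from left to right as drawn, either one is a transfer of two hydrogens from an amine borane to an imine.

Same in both the 3-furyl member (the reaction with the ring) and the methyl member: the left-hand side holds the amine borane, with H9 on B9 and H8 on N8, plus an imine with its C3-N4 double bond; the right-hand side holds the uncharged boron-nitrogen compound plus a secondary amine. For both members, the right-hand side has H8-N4 and H9-C3, which the left-hand side lacks. H8-N8 and B9-H9 are gone. C3-N4 drops to a single bond. Note to self: the formal minus on B9 and the formal plus on N8 appear on the left-hand side alone. The one changed group sits on C3: a furan ring, bound through its ring carbon, in the 3-furyl member, and a methyl group in the methyl member. On both sides it stands directly on an atom whose bonds change, and next to N4. On the left that atom is the imine carbon, carrying one hydrogen; on the right it carries two, one of them H9. The methyl group on N4 appears in both members and is no part of the change.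

Right-hand side less left-hand side, taken between the separate, relaxed molecules of the two sides: that is either member's reaction energy; the same structures, optimised at B3LYP-D3(BJ)/def2-SVP, are used for both kinds of energy, and the harmonic frequencies come from that level; reaction energies are ranked with their signs, the more negative being the lower, and not ranked at 1.0 kcal/mol or less apart; only the kind of energy changes; level and medium stay B3LYP-D3(BJ)/def2-SVP and the gas phase; free energy is meant at 298.15 K, with each molecule as an ideal gas at 1 atm.

For the reaction energy in electronic energy the calculation returns -23.3 kcal/mol for the 3-furyl member and -26.5 kcal/mol for the methyl member, so that the methyl member lies 3.2 kcal/mol lower.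

The reaction energies in free energy are -22.0 kcal/mol (the 3-furyl member) and -24.5 kcal/mol (the methyl member), so that the methyl member lies 2.5 kcal/mol lower.

Run the methyl member's reaction forwards and the 3-furyl member's backwards, on paper: the energy of that exchange is the methyl member's reaction energy less the 3-furyl member's.

As the kind of energy changes, the 3-furyl member's reaction energy shifts by +1.3 kcal/mol, the methyl member's by +2.0 kcal/mol; with its sign, the difference is -3.2 kcal/mol before and -2.5 kcal/mol after the change, 0.7 kcal/mol apart.

From 125 reactions of this class 151 pairs were formed and counted: signs aside, the median is 2.0 kcal/mol for a reaction energy's shift and 0.4 kcal/mol for a difference's change, and 0.8 kcal/mol bounds the change in eight pairs out of ten; a lower member is named in electronic energy in 95 pairs; in free energy that member stays lower in 83, gives way in none, and the call is too close in 12; this pair was itself counted.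

On a further pair from this class, the difference in free energy can be put equal to the one in electronic energy, a rule that is off by 0.8 kcal/mol or less eight times out of ten; of the 95 ranked pairs the ranking survives in 83; single reaction energies are shifted at least twice as much, 2.0 kcal/mol against 0.4 kcal/mol in the median; the counts compare one setting with the other and give no verdict on the harmonic treatment.

Carried over unchanged, this pair's difference would be off by 0.7 kcal/mol, within the 0.8 kcal/mol allowed; the ranking is the same both times: the methyl member lies lower in electronic energy and in free energy.

How often such an estimate holds was counted on some computed cases of the class; for further cases it may hold less often.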